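`CS[C:8]([O:6][C@@H:7](CC1OCCO1)[CH2:1]C)=[S:4]>>C/[CH:1]=[CH:7]/CC1OCCO1.CS[C:8](=[O:6])[SH:4]`

`COC(=O)CC[C@H:7]([CH2:1]C)[O:6][C:8](SC)=[S:4]>>COC(=O)CC/[CH:7]=[CH:1]/C.CS[C:8](=[O:6])[SH:4]`

One class holds both reactions shown: taken from left to right as drawn, either one is a Chugaev elimination.

The 1,3-dioxolan-2-yl member and the (methoxycarbonyl)methyl member share one reacting core. On the left-hand side of each stands a single molecule in which C8 carries a methylthio group, a double bond to S4 and a single bond to O6; O6 is bonded to the secondary carbon C7, and C7 to C1, which bears a methyl group and H1. On the right-hand side of each stand two molecules: an alkene, with the methyl group on C1 and the chain on C7 drawn trans across the double bond, and a thiol in which C8 carries the methylthio group and a double bond to O6, and S4 bears the former H1. In both members H1-S4 is a new bond, H1-C1 and C7-O6 are lost, C1-C7 rises to a double bond, O6-C8 rises to a double bond and C8-S4 drops to a single bond. The one changed group sits neither on an atom whose bonds change nor next to one: a methylene carbon separates it from C7 on both sides. In the 1,3-dioxolan-2-yl member it is a five-membered ring with two oxygen atoms, joined through the carbon between them; in the (methoxycarbonyl)methyl member it is a methylene carbon bearing a methyl ester.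

Reaction energies are ranked with their signs, the more negative being the lower, and not ranked at 1.0 kcal/mol or less apart; a reaction energy is, for both members, the difference between the separate, relaxed molecules of the two sides, left-hand side subtracted from right-hand side; the reaction energies compared are electronic ones, for the gas phase; the four numbers rest on the structures optimised at B3LYP-D3(BJ)/def2-SVP. At B3LYP/def2-SVP the 1,3-dioxolan-2-yl member shows a reaction energy of 7.6 kcal/mol, the (methoxycarbonyl)methyl member one of 8.9 kcal/mol, so that the 1,3-dioxolan-2-yl member lies 1.3 kcal/mol lower. For the reaction energy at B3LYP-D3(BJ)/def2-SVP the calculation returns 16.6 kcal/mol for the 1,3-dioxolan-2-yl member and 18.0 kcal/mol for the (methoxycarbonyl)methyl member; the two differ by 1.4 kcal/mol, with the 1,3-dioxolan-2-yl member the lower. The difference, the (methoxycarbonyl)methyl member's reaction energy less the 1,3-dioxolan-2-yl member's, is what a formal exchange would cost or give: the (methoxycarbonyl)methyl member's reaction forwards together with the 1,3-dioxolan-2-yl member's backwards. The step from B3LYP/def2-SVP to B3LYP-D3(BJ)/def2-SVP changes the reaction energy of the 1,3-dioxolan-2-yl member by +9.0 kcal/mol and that of the (methoxycarbonyl)methyl member by +9.1 kcal/mol; the difference between the two changes by 0.1 kcal/mol, from +1.3 kcal/mol to +1.4 kcal/mol. The count for this class covers 124 pairs built from 141 reactions: a pair's difference changes by a median of 1.0 kcal/mol, against 7.5 kcal/mol for a reaction energy alone, both as sizes; in eight pairs out of ten the change is 2.0 kcal/mol or less; 94 pairs can be ranked at B3LYP/def2-SVP, and at B3LYP-D3(BJ)/def2-SVP the ranking is unchanged in 78, reversed in 3 and lost, as too close, in 13; this pair was itself counted for the class. On a further pair from this class, estimate the difference at B3LYP-D3(BJ)/def2-SVP by the one at B3LYP/def2-SVP; eight times out of ten the two lie within 2.0 kcal/mol; of the 94 ranked pairs the ranking survives in 78; single reaction energies are shifted at least twice as much, 7.5 kcal/mol against 1.0 kcal/mol in the median; whether either level is right in itself, these counts do not say. Held against that rule, this pair's difference changes by 0.1 kcal/mol, within the rule's 2.0 kcal/mol; and the 1,3-dioxolan-2-yl member keeps the lower reaction energy from B3LYP/def2-SVP to B3LYP-D3(BJ)/def2-SVP.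

How often such an estimate holds was counted on some computed cases of the class; for further cases it may hold less often.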